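Two bonds have to be made in `CO[C:4]([CH:6]=[CH2:5])=[CH2:1].C1CC1[C:2](C1CC1)=[S:3]>>CO[C:4]1=[CH:6][CH2:5][S:3][C:2](C2CC2)(C2CC2)[CH2:1]1`: C1-C2 and C5-S3. The step drawn here, read from left to right, is a hetero-Diels-Alder reaction of a diene with a thiocarbonyl compound. The diene is a chain of four carbons in the sequence C1, C4, C6, C5, with double bonds C1-C4 and C6-C5; C1 and C5 are its methylene ends, C6 carries one hydrogen, and C4 carries a methoxy group through oxygen. The thiocarbonyl compound has its double bond between C2 and S3, and C2 bears two cyclopropyl groups. C1 of the diene bonds to C2 and C5 bonds to S3, so the two ends of the diene close onto the two atoms of the carbon-sulfur double bond. C1-C4, C6-C5 and C2-S3 each drop to a single bond, and C4-C6 rises to a double bond. New in the product is a six-membered ring of five carbons and one sulfur, whose one double bond ends at C4, the methoxy-bearing carbon; C2 is now bonded to S3, C1 and both cyclopropyl groups. The geometries come from B3LYP-D3(BJ)/def2-SVP; the barriers, electronic energies in the gas phase, count from the separated molecules. This step's barrier reads 8.7 kcal/mol at B3LYP-D3(BJ)/def2-SVP and 13.2 kcal/mol at B3LYP-D3(BJ)/def2-TZVP, a move by +4.5 kcal/mol. Computed alike, 148 steps of its class show a median move of +3.6 kcal/mol; eight of ten are found in the span from +2.6 kcal/mol to +4.5 kcal/mol: this step lies at the upper edge of that span. For a next step computed alike, put the B3LYP-D3(BJ)/def2-TZVP barrier at the B3LYP-D3(BJ)/def2-SVP barrier plus the class's median, allowance 1.0 kcal/mol: of the steps counted, eight of ten or more bear that out. Taken as it is, this step's barrier at B3LYP-D3(BJ)/def2-SVP misses the one at B3LYP-D3(BJ)/def2-TZVP by 4.5 kcal/mol; with the median added the sum reads 12.3 kcal/mol and misses by 0.9 kcal/mol: within the allowance. None of the 148 steps counted is this step.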